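`CSc1sc(-c2nccs2)c2c1[C:4](=[O:3])CC(C)(C)C2.[RuH:1]<-1<-2<-3<-4<-56(<-[NH2:5]CC[N]6S(=O)(=O)C)<-[cH]6[c]1([cH]5[c]2(C)[cH]3[c]64C)C`

A: The organic partner is a ketone whose carbonyl, C4-O3, is bound through C4 to a thiophene ring. That thiophene also carries a methylthio group and a thiazolyl group, and it is fused to a carbocycle holding a gem-dimethyl carbon. Here is the step. `CSc1sc(-c2nccs2)c2c1[C:4](=[O:3])CC(C)(C)C2.[RuH:1]<-1<-2<-3<-4<-56(<-[NH2:5]CC[N]6S(=O)(=O)C)<-[cH]6[c]1([cH]5[c]2(C)[cH]3[c]64C)C>>CSc1sc(-c2nccs2)c2c1[C@@H:4]([OH:3])CC(C)(C)C2.[Ru:1]1<-2<-3<-4<-5<-6(<-[c]7(C)[cH]2[c]3(C)[cH]6[c]4(C)[cH]57)[NH:5]CC[N]1S(=O)(C)=O`

B: What sits on the metal?

A: The ligands of Ru1 at the start include mesitylene and a mesylated ethylenediamine. Ru1 also holds H1, and N5 holds H5.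

B: What becomes of those two hydrogens?

A: In kind, the step is a transfer of two hydrogens, one from ruthenium and one from nitrogen, to a carbonyl group. As drawn, C4-H1 and O3-H5 form while Ru1-H1 and N5-H5 break. The neural network potential OrbMol v2 yielded both energies and geometries. At the start and at the end the two drawn molecules make up a single complex. In the arrangement computed, the aromatic ring on C4 points away from the ring ligand of Ru1.

B: The forecaster had the drawing, the kind of step, the method and a note on the starting form, but no number. The forecaster reasoned that the hydride and the amine proton travelled around a ring of Ru1, N5, H5, O3, C4 and H1, from a start already organised by a hydrogen bond from N5-H5 to O3. It judged the carbonyl a poor acceptor, as the electron-rich thiophene and its sulfur substituent donated into it, and it expected reduction to sacrifice that conjugation, both effects pushing the barrier up and making the step uphill. It reckoned that losing the attractive contact between the arene's hydrogens and the aromatic ring cost a little, though the same arrangement spared crowding by the methyl groups. It reasoned that the sulfonyl group helped the proton by acidifying N5-H5 while making the hydride slightly less willing to leave, and it settled on a moderate barrier. It judged the product an unsaturated metal amide, supported by donation from N5 and by the alcohol's remaining hydrogen bond, yet it expected the lost metal-hydride bond and conjugation to leave the end above the start. It expected the hydride to lead, the proton to lag, and the saddle point to come moderately late for the hydride.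

A: Now the calculation. OrbMol v2 aims to copy ωB97M-V/def2-TZVPD; a small network taught at that level on similar steps corrected the electronic energies.

B: And the height of the step?

A: Numbers mean gas-phase electronic energy, counted from the starting minimum. This step carries a barrier that comes to 28.1 kcal/mol. Only one starting conformer and arrangement of the partners was followed. The step ends 14.8 kcal/mol above its start. That leaves 13.3 kcal/mol for the reverse step.

B: On the barrier the forecaster offered 12.0 kcal/mol, which is 16.1 kcal/mol too low. For the end minus the start the guess stood at 6.0 kcal/mol, 8.8 kcal/mol too low. What does the transition state look like?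

A: At the transition state the hydride lies nearer to carbon than to the metal but still bridges both, and the proton is on the move. At the saddle point C4-H1 is 1.22 Å, and at the transition state O3-H5 measures 1.36 Å. Ru1-H1 measures 1.95 Å at the transition state, and N5-H5 is 1.16 Å in the transition structure. At the transition state Ru1-N5 is 2.10 Å, and O3-C4 is 1.33 Å at the saddle. The angle Ru1-H1-C4 is 152° at the transition state, and the angle N5-H5-O3 measures 166° at the saddle.

B: The guess for C4-H1 at the transition state, 1.50 Å, came out 0.28 Å too long. The guess for Ru1-H1 at the saddle, 1.74 Å, proved 0.21 Å too short.

A: No bond lengths are given for the start and the end, as too few were checked. The path runs through to the alcohol, and it is less sure that no ion pair, with the hydride alone moved, lies on the way behind a saddle point of its own. Electronic energies contain no zero-point energy, and a hydrogen moves in this step. Just this one step of the cycle was calculated.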